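Let us start at the board with the methylthio member, drawn with its atoms numbered: `CO[C@@:10]12[CH:3]=[CH:5][C@@H:9]([O:8][C:1]1=O)[CH:6]=[C:2]2SC`. We look at what sits on the atoms around the bonds in question. C10 carries a methoxy group and no hydrogen, and its other three neighbours are C3, C2 and the carbonyl carbon C1. C9 carries one hydrogen and the oxygen O8. C1 and O8 are joined to each other, and C1 also bears the carbonyl oxygen. The main ring of the drawn molecule has six atoms and two double bonds, and a bridge of two atoms spans it. That bridge links C10 to C9. In the ring, C3 is double-bonded to C5, and C2 is double-bonded to C6. The group that varies stands on C2. C2 is bonded directly to C10, and it reaches C9 through C6.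

Now the step as drawn: `CO[C@@:10]12[CH:3]=[CH:5][C@@H:9]([O:8][C:1]1=O)[CH:6]=[C:2]2SC>>CO[c:10]1[cH:3][cH:5][cH:9][cH:6][c:2]1SC.O=[C:1]=[O:8]`. C10-C1 breaks and C9-O8 breaks. C1 and O8 leave with the carbonyl oxygen as carbon dioxide, `O=C=O`. The ring atoms remain as a benzene ring, `CO[c:10]1[cH:3][cH:5][cH:9][cH:6][c:2]1SC`, with the methoxy group on C10 and the varied group on C2 as neighbours.

All four members share this skeleton and these two breaking bonds. The other three are `CO[C:2]1=[CH:6][C@@H:9]2[CH:5]=[CH:3][C@@:10]1(OC)[C:1](=O)[O:8]2` for the methoxy member, `CO[C@@:10]12[CH:3]=[CH:5][C@@H:9]([CH:6]=[C:2]1c1cccs1)[O:8][C:1]2=O` for the 2-thienyl member and `CO[C@@:10]12[CH:3]=[CH:5][C@@H:9]([CH:6]=[C:2]1C(F)(F)F)[O:8][C:1]2=O` for the trifluoromethyl member. Their reacting atoms carry the same labels, and only the group on C2 changes. We can sort the four by the atom that is bound to C2. In the methylthio and methoxy members that atom is a heteroatom: sulfur in the one, oxygen in the other. In the 2-thienyl and trifluoromethyl members it is a carbon: a ring carbon next to the sulfur of the thienyl group in the one, a carbon bearing three fluorines in the other. In the methoxy member, C10 and C2 each carry a methoxy group.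

What might someone expect from these drawings alone? The forecaster pictured C10 acquiring some cationic character in the stretching C10-C1 bond. It reasoned, mistakenly, that a group on C2 could feed electron density into that deficiency: C2 is the middle carbon of the C10-C2-C6 allyl unit, so a π donor there feeds C6, not C10. The forecaster expected that donor groups would lower the barrier and that acceptors would raise it. The forecaster judged that the methylthio group would be the most polarizable donor of the set and would give the lowest barrier. The methoxy group was thought to be a good donor, smaller and harder, and it should come next. In the forecaster's picture, the 2-thienyl group should be a weaker help to a neighbouring cationic centre than a heteroatom lone pair, and it should stand third. The trifluoromethyl group should withdraw electrons from C2 and from C10, and the forecaster expected that it would have the highest barrier.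

Before any energy goes on the board, we fix the ground rules: the level is ωB97M-V/def2-TZVP//B3LYP-D3(BJ)/def2-SVP in the gas phase and the energies are given in electronic energy, unless something else is named; a barrier is counted from the reactant at its lowest located minimum. As to the sequence of the four barriers, the blind forecast that the barriers would rise in the order the methylthio member, the methoxy member, the 2-thienyl member and the trifluoromethyl member holds as far as the calculation tells them apart: in rising order of the barrier in electronic energy above the reactant at its lowest located minimum at ωB97M-V/def2-TZVP//B3LYP-D3(BJ)/def2-SVP in the gas phase: the methylthio member, 16.4 kcal/mol, and the methoxy member, 16.6 kcal/mol, about the same; the 2-thienyl member, 17.8 kcal/mol, and the trifluoromethyl member, 17.9 kcal/mol, about the same. The calculation finds a range of 1.5 kcal/mol between the lowest and the highest value of the barrier in electronic energy above the reactant at its lowest located minimum at ωB97M-V/def2-TZVP//B3LYP-D3(BJ)/def2-SVP in the gas phase in the series.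

Now the reaction energies of the four members. In rising order of the reaction energy in electronic energy between the separate, relaxed molecules of the two sides at ωB97M-V/def2-TZVP//B3LYP-D3(BJ)/def2-SVP in the gas phase: the trifluoromethyl member, -50.9 kcal/mol; the 2-thienyl member, -46.9 kcal/mol, and the methylthio member, -46.0 kcal/mol, about the same; the methoxy member, -44.9 kcal/mol. Does the reaction energy go along with the barrier here? Among the four members, in every pair that differs in both, the lower barrier in electronic energy above the reactant at its lowest located minimum at ωB97M-V/def2-TZVP//B3LYP-D3(BJ)/def2-SVP in the gas phase goes with the higher reaction energy between the separate, relaxed molecules of the two sides; in one further pair the barrier differs though the reaction energy does not.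

We turn now to the saddle point itself and to the two bonds that break. For these we need another convention: by bond order is meant the Wiberg bond order in the IAO basis, by charge the IAO charge, at B3LYP-D3(BJ)/def2-SVP. The transition state is early in all four members.

We write the lengths on the board, one bond at a time. Beginning with the carbon-carbon bond, in rising order of the length of C10-C1 at the transition state: the 2-thienyl member, 1.76 Å, and the methoxy member, 1.76 Å, and the methylthio member, 1.76 Å, about the same; the trifluoromethyl member, 1.82 Å. For the carbon-oxygen bond, in rising order of the length of C9-O8 at the transition state: the trifluoromethyl member, 1.84 Å; the 2-thienyl member, 1.88 Å, and the methoxy member, 1.89 Å, and the methylthio member, 1.89 Å, about the same.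

Within a single member we can also compare the two bonds with each other. C9-O8 is further along than C10-C1 at the transition state of the methylthio member, and C9-O8 is further along than C10-C1 at the transition state of the methoxy member. In the thienyl case the same comparison comes out like this: at the transition state of the 2-thienyl member, C9-O8 is further along than C10-C1.

The two atoms of the bridge that leave give us one last comparison across the members. The calculation places -0.40 e on O8 at the transition state of the methylthio member and -0.40 e on O8 at the transition state of the methoxy member. For the remaining two members we write down -0.39 e on O8 at the transition state of the 2-thienyl member and -0.37 e on O8 at the transition state of the trifluoromethyl member. At the carbonyl carbon the board shows 0.50 e on C1 at the transition state of the methylthio member and 0.49 e on C1 at the transition state of the methoxy member. The row ends with 0.50 e on C1 at the transition state of the 2-thienyl member and 0.50 e on C1 at the transition state of the trifluoromethyl member.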